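`C[C:9]1=[C:4](Br)[CH2:2][O:7][S@@:1](=O)[CH2:3]1`

Let us start with the ring on the board. Going round it we pass S1, O7, C2, C4, C9 and C3, and C3 closes back onto S1, so the ring as drawn has six members. The step we want to think through is `C[C:9]1=[C:4](Br)[CH2:2][O:7][S@@:1](=O)[CH2:3]1>>C[C:9]([C:4](Br)=[CH2:2])=[CH2:3].O=[S:1]=[O:7]`. The step drawn here, read from left to right, is a retro-hetero-Diels-Alder loss of sulfur dioxide from a sultine to a diene.

Now we read the drawing slowly, atom by atom. C2 and C3 are the two methylene carbons of the ring: C2 is bonded to O7, and C3 is bonded to S1. C4 carries the bromine, C9 carries the methyl group, and C9-C4 is the one carbon-carbon double bond in the ring. S1 carries a second oxygen outside the ring, and it is drawn with a defined configuration. On the right-hand side we find two molecules and no ring. Two bonds break, C3-S1 and C2-O7. Comparing the two sides of the drawing, we also see that C3-C9 rises to a double bond, C4-C2 rises to a double bond, C9-C4 drops to a single bond, and O7-S1 rises to a double bond. The carbons leave as the diene `C=C(C)C(=C)Br`, and S1 leaves with both its oxygens as `O=S=O`, where the defined configuration is gone.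

Two conventions go on the board now. What follows is electronic energy at B3LYP-D3(BJ)/def2-SVP in the gas phase, with each barrier counted from the minimum at the reactant end of the path, wherever nothing else is named. This step's numbers are for its exo transition state, which lies above the endo one. Bond orders are Wiberg bond orders in the IAO basis.

We put a finger on C3-S1 and C2-O7 and walk from the reactant end. 1% of the way along the stretch of the path in which the bonds change, the electronic energy at B3LYP-D3(BJ)/def2-SVP in the gas phase lies 3.5 kcal/mol above the minimum at the reactant end of the path; C3-S1 measures 2.00 Å (bond order 0.74), C2-O7 measures 1.46 Å (0.91).

Where along the way does the transition state lie? The transition state is reached at 43% of the stretch of the path in which the bonds change.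

How high is it? The climb comes out as a barrier of 20.1 kcal/mol in electronic energy above the minimum at the reactant end of the path at B3LYP-D3(BJ)/def2-SVP in the gas phase. Right beside it stands a barrier of 25.3 kcal/mol in electronic energy above the minimum at the reactant end of the path at ωB97M-V/def2-TZVP//B3LYP-D3(BJ)/def2-SVP in the gas phase.

How far have the two breaking bonds come at that saddle point? At the transition state the two breaking bonds stand, on average, at 55% of their change in bond order; under 40% counts as early and over 60% as late, so it is central; the per cent of the stretch measures something else, the place on the way. Along the path the bonds change in one stage.

We turn once more to C3-S1 and C2-O7, on the product side of the saddle point. 97% of the way along the stretch of the path in which the bonds change, the electronic energy at B3LYP-D3(BJ)/def2-SVP in the gas phase lies 10.8 kcal/mol above the minimum at the reactant end of the path; C3-S1 measures 2.77 Å (bond order 0.10), C2-O7 measures 2.66 Å (0.04). At 97% of that stretch the path is not yet at its end: the energy there lies 3.9 kcal/mol above the minimum at the product end of the path. The step as a whole carries a reaction energy of 6.9 kcal/mol in electronic energy between the minima at the two ends of the path at B3LYP-D3(BJ)/def2-SVP in the gas phase.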